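`O=[C:2]=[CH:3]Cl.FC(F)[CH:5]=[O:8]`

Bonds to make: C3-C5 forms, joining the two molecules carbon to carbon, and C2-O8 forms, joining them carbon to oxygen. Bonds that lose order: C3-C2 drops to a single bond, and C5-O8 drops to a single bond. Nothing breaks outright, so every atom of both starting molecules stays in the one product. The whole reaction, with labels on the reacting atoms: `O=[C:2]=[CH:3]Cl.FC(F)[CH:5]=[O:8]>>O=[C:2]1[C@@H:3](Cl)[C@@H:5](C(F)F)[O:8]1`.

The first molecule is chloroketene, `O=[C:2]=[CH:3]Cl`. Its backbone is an oxygen doubly bonded to C2, and C2 doubly bonded to C3. C2 carries nothing beyond those two double bonds. C3 is the end carbon, and it bears one chlorine and one hydrogen, so the chlorine stands directly on a reacting atom.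

The second molecule is difluoroacetaldehyde, `FC(F)[CH:5]=[O:8]`. C5 is the formyl carbon, doubly bonded to O8, and it bears one hydrogen and a difluoromethyl group. The two fluorines are on the carbon next to C5, one atom away from the reacting atoms.

The product, `O=C1O[C@H](C(F)F)[C@@H]1Cl`, is a four-membered ring of three carbons and one oxygen. With labels it reads `O=[C:2]1[C@@H:3](Cl)[C@@H:5](C(F)F)[O:8]1`. Going round the ring: C2 is bonded to C3 and to O8, C3 is bonded to C5, and C5 is bonded to O8. C2 keeps its original oxygen as an exocyclic carbonyl group, and O8 is now the ring oxygen. C3 keeps its chlorine and hydrogen and stands next to the carbonyl carbon. C5 keeps its hydrogen and the difluoromethyl group and stands next to the ring oxygen. The chlorine and the difluoromethyl group thus end up on neighbouring ring carbons. C3 and C5 are both stereocentres, and the product is drawn with both configurations defined.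

A card of this reaction's class is counted over 36 reactions that we have computed ourselves, each with a path that joins its two ends; each is, as drawn, a [2+2] cycloaddition of a ketene with a carbonyl compound to a beta-lactone; all of them pair a monosubstituted ketene with an aliphatic aldehyde, and vary in the group on the ketene's end carbon and in the group that bears the formyl group. A barrier counts from the separated molecules; all energies are electronic, at ωB97M-V/def2-TZVP//B3LYP-D3(BJ)/def2-SVP in the gas phase. Eight of ten barriers of the card lie between 11.7 kcal/mol and 22.3 kcal/mol; the median is 17.1 kcal/mol. With each member left out in turn, the median of the others misses its barrier by 3.3 kcal/mol on the mean and comes within two kcal/mol for 44% of them. For this reaction the estimate, the median of the other members, is 17.0 kcal/mol. The calculation gives a barrier of 28.7 kcal/mol. Among the card's barriers this one lies over the upper end of the span that holds eight of ten. The estimate came out 11.7 kcal/mol too low, a miss larger than the card's mean error of 3.3 kcal/mol. At the saddle point, for C3-C5 eight of ten of the card's reactions have 2.17 Å to 2.48 Å, the card estimates 2.29 Å, and the calculation gives 2.53 Å; for C2-O8 eight of ten of the card's reactions have 1.66 Å to 1.99 Å, the card estimates 1.88 Å, and the calculation gives 1.62 Å. As judged by how far its bonds have changed, the saddle point is central.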